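`C/[CH:9]=[CH:1]\N.C#[C:8][C:4](C)=O`

C4-C9 and C8-C1 are the bonds to be made and C4-C8 is the bond to be broken in the reaction `C/[CH:9]=[CH:1]\N.C#[C:8][C:4](C)=O>>C#[C:8][C@@H:1](N)[C@@H:9](C)[C:4](C)=O`. A class means here the same pattern of bonds that form, break or change their order, between the same elements; its members are steps of two public data sets, computed anew. One reactant is an enamine with a chain of three carbons. C1 bears the amino group and one hydrogen, C9 bears a methyl group and one hydrogen, and a double bond joins the two atoms, with the amino and methyl groups cis across it as drawn. The other reactant is an alkynyl ketone. C4 is its carbonyl carbon, bonded to oxygen by a double bond, to a methyl group and to C8. C8 is the inner carbon of a terminal alkyne, joined by a triple bond to a carbon that bears one hydrogen. C4-C8 is therefore the single bond between the carbonyl carbon and the alkyne. It is the bond that breaks, and both of its atoms take up new carbon partners at the alkene. C1-C9 drops to a single bond. The carbon-oxygen double bond, the carbon-carbon triple bond, the amino group and both methyl groups keep their bonds as drawn. At the saddle point the reacting atoms C1, C9, C4 and C8 form a ring of four atoms. The product is an open chain with the new bonds C8-C1 and C4-C9: C1 now bears the ethynyl group, the amino group and one hydrogen, and C9 bears the acetyl group, the methyl group and one hydrogen. Both atoms are stereocentres, each with the configuration drawn. Geometries from B3LYP-D3(BJ)/def2-SVP; on them electronic energies in the gas phase, barriers from the separated molecules. The barrier of this step: 42.3 kcal/mol at M06-2X/def2-TZVP; 41.4 kcal/mol at ωB97M-V/def2-TZVP; the move, -0.9 kcal/mol. For that change the class's median is +0.1 kcal/mol over 189 steps computed alike; eight of ten lie between -1.0 kcal/mol and +1.5 kcal/mol; this step lies inside that span. A small median move, +0.1 kcal/mol: what counts on a next step of this class computed alike is the allowance, 1.4 kcal/mol around the barrier at M06-2X/def2-TZVP with the median added: it held in eight of ten or more of these steps. For this step the sum is 42.4 kcal/mol and the barrier at ωB97M-V/def2-TZVP 41.4 kcal/mol: 1.0 kcal/mol apart, within the allowance; without the median added the miss is 0.9 kcal/mol; this step is itself among the 189 steps counted.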